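Can you take me through this step, beginning with the groups on the atoms that react?

Gladly. Here it is as drawn: `C[CH:5]=[N+:6]=[N-:9].COC(=O)C[C:3]#[C:2]C>>COC(=O)C[C:3]1=[C:2](C)[N:9]=[N:6][C@H:5]1C`. As drawn, from left to right, this step is a 1,3-dipolar cycloaddition of a diazo compound to an alkyne.

On the left, C5 of the diazo compound carries a methyl group and one hydrogen. It is doubly bonded to N6, which bears the formal positive charge, and N6 is doubly bonded in turn to the end nitrogen N9, which bears the formal negative charge. Its partner is an alkyne with a substituent on each end of the triple bond: C2 carries a methyl group, and C3 carries a methylene group that leads on to a methyl ester. On the right stands one molecule with no formal charges, a ring of five atoms running C5, N6, N9, C2, C3. Two bonds form: C5-C3 joins the substituted carbon of the diazo compound to the methylene-bearing end of the alkyne, and N9-C2 joins the end nitrogen to the methyl-bearing end. No drawn bond breaks outright. C5-N6 drops to a single bond, and C3-C2 drops to a double bond. C5 holds four different neighbours in the product and is drawn with one configuration.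

Both levels are run on one set of geometries, from B3LYP-D3(BJ)/def2-SVP; the energies are electronic, in the gas phase; each reaction energy is taken between the separate, relaxed molecules of the two sides. This step's reaction energy is -55.1 kcal/mol at M06-2X/def2-TZVP and -60.6 kcal/mol at ωB97M-V/def2-TZVP, a shift of -5.5 kcal/mol. Among the 479 steps counted for this class, the same change of level shifts the reaction energy by -5.3 kcal/mol in the median, by -6.2 kcal/mol to -4.4 kcal/mol in eight of ten; this step is among those counted and lies inside that span. With a further step of this class in hand, the class's rule gives that step's reaction energy at ωB97M-V/def2-TZVP as the one at M06-2X/def2-TZVP less 5.3 kcal/mol, allowing 0.9 kcal/mol, that span's farthest reach from its median; it is the shift's spread that the margin measures: how near either level comes to the true value is another matter. This step by the rule: -55.1 kcal/mol less 5.3 kcal/mol comes to -60.4 kcal/mol, where ωB97M-V/def2-TZVP gives -60.6 kcal/mol, 0.2 kcal/mol away, inside the margin.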